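On seeing the structures, the forecaster pictured two molecules of one kind with a central carbon as electrophilic site and a terminal carbon as nucleophilic site on each. What stands on the page is `C[C:5](C)=[C:9]=O.CC(C)[CH:4]=[C:1]=O>>CC(C)[C@@H:4]1[C:9](=O)[C:5](C)(C)[C:1]1=O`. The product is a four-membered ring with two carbonyl groups across from each other. The step drawn here, read from left to right, is a [2+2] cycloaddition of two ketenes to a cyclobutane-1,3-dione. Partner A is `C[C:5](C)=[C:9]=O`, which bears C5 and C9, and partner B is `CC(C)[CH:4]=[C:1]=O`, which bears C1 and C4. C5 carries two methyl groups and C9 a carbonyl oxygen; C4 carries an isopropyl group and a hydrogen, and C1 the other carbonyl oxygen. Two bonds form, C5-C1 and C9-C4. What has to be known is where each of them stands at the saddle point, how high that point lies, and what kind of saddle point it is.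

The forecaster reasoned that the two methyl groups on C5 would push electron density into that carbon and make it the better nucleophile of the two terminal carbons. It reasoned that C1 should be the more electrophilic central carbon, with only one alkyl group on its neighbour C4. From this the forecaster concluded that C5-C1 should be substantially formed at the transition state and that C9-C4 should still be open. On the height of the climb, the forecaster argued that the dimethyl substitution should ease it and that the alkyl groups should add to it. With one bond advanced and the other open, the forecaster judged the transition state to be central.

Is there a genuine saddle point to talk about? The calculation locates one with a single imaginary frequency of 260i cm-1. Take the contact between C5 and C1 next: the optimised structure has a C5-C1 distance of 1.75 Å at the transition state. The forecast of 1.95 Å for C5-C1 came out 0.20 Å too long. The other contact needs the same check, and there the structure has a C9-C4 distance of 2.66 Å. The forecast of 2.65 Å for C9-C4 came out 0.01 Å too short, which counts as a hit. How much distance remains to be covered? The closed ring carries a C5-C1 distance of 1.55 Å at the product end of the path and a C9-C4 distance of 1.54 Å.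

How high, then, does the saddle point lie? Before any energy can be weighed, its terms must be fixed: the level is ωB97M-V/def2-TZVP//B3LYP-D3(BJ)/def2-SVP in the gas phase and the energies are given in electronic energy, unless something else is named; a barrier is counted from the complex of the two partners. A first figure for the climb is an 11.8 kcal/mol barrier in electronic energy above the separated molecules at B3LYP-D3(BJ)/def2-SVP in the gas phase. The figure that settles the question is a 19.4 kcal/mol barrier in electronic energy above the complex of the two partners at ωB97M-V/def2-TZVP//B3LYP-D3(BJ)/def2-SVP in the gas phase. The blind forecast of 22.0 kcal/mol for the barrier in electronic energy above the complex of the two partners at ωB97M-V/def2-TZVP//B3LYP-D3(BJ)/def2-SVP in the gas phase came out 2.6 kcal/mol too high.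

What does each molecule pay to reach that geometry? The electronic distortion energy of partner A at B3LYP-D3(BJ)/def2-SVP in the gas phase, 12.9 kcal/mol, is smaller than that of partner B, 28.4 kcal/mol. Set against those costs stands an electronic interaction energy of -29.6 kcal/mol between the two distorted partners at the transition state at B3LYP-D3(BJ)/def2-SVP in the gas phase. And what does the step as a whole deliver? The calculation arrives at a -28.4 kcal/mol reaction energy in electronic energy between the minima at the two ends of the path at ωB97M-V/def2-TZVP//B3LYP-D3(BJ)/def2-SVP in the gas phase.

A length alone leaves open how much bonding is present, and the next questions need two further measures: by bond order is meant the Wiberg bond order in the IAO basis, by charge the IAO charge, at B3LYP-D3(BJ)/def2-SVP. Which way does charge travel on the way up? Partner A has given up 0.41 e of charge at the transition state, and partner B has taken up 0.41 e of charge at the transition state. Which orbital pairing fits that direction? The gap from the HOMO of partner B to the LUMO of partner A at B3LYP-D3(BJ)/def2-SVP, 5.4 eV, is larger than the gap from the HOMO of partner A to the LUMO of partner B at B3LYP-D3(BJ)/def2-SVP, 4.9 eV.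

Last comes the question of what kind of saddle point this is. The new links carry a bond order of 0.61 for C5-C1 at the transition state and a bond order of 0.12 for C9-C4. The links inside the two starting molecules carry a bond order of 1.23 for C5-C9 and a bond order of 1.50 for C4-C1. Measured against the whole change, C5-C1 stands at 67% of its change in bond order, and C9-C4 stands at 13% of its change in bond order. The two forming bonds have made 40% of their change in bond order on average. The blind forecast that the transition state would be central does not hold: the transition state is early.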